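Let us start with what the drawing shows. The reactant is `O[C:7](=[C:9]=[O:5])[CH:8](O)O`. C7 sits in the middle: it carries a hydroxyl group, it is double-bonded to C9, and C9 in turn is double-bonded to O5, so two double bonds meet at C9. On its other side C7 is singly bonded to C8, and C8 bears two hydroxyl groups and the hydrogen H8. In the product, `O[C:7]([CH:9]=[O:5])=[C:8](O)O`, the former H8 is on C9, which is now an aldehyde carbon, and C8 with its two hydroxyl groups is double-bonded to C7.

So we can list what has to happen. C9-H8 forms. C8-H8 breaks. C8-C7 rises to a double bond. C7-C9 drops to a single bond. The hydrogen moves from one neighbour of C7 to the other neighbour, and at the saddle point the reacting atoms C8, C7, C9 and H8 form a ring of four atoms.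

Now we need energies, and with them a convention: unless something else is named, an energy here is an electronic energy at B3LYP-D3(BJ)/def2-SVP in the gas phase, and a barrier is counted from the minimum at the reactant end of the path. The saddle point and the minima on both sides were optimised at that level, and the two other levels are single points on those structures.

What we want to know is this. How far does the barrier of this hydrogen shift move when we leave out the correction term in the name of the level? And how far does it move when we go to the other functional with the other basis set?

We take the shifts before the barriers. For the nearest relative of the starting level, the calculation says that in electronic energy in the gas phase, the change from B3LYP-D3(BJ)/def2-SVP to B3LYP/def2-SVP//B3LYP-D3(BJ)/def2-SVP moves the barrier, counted from the minimum at the reactant end of the path, by 0.1 kcal/mol, which counts as about the same. For the remaining level, the calculation says that in electronic energy in the gas phase, the change from B3LYP-D3(BJ)/def2-SVP to ωB97M-V/def2-TZVP//B3LYP-D3(BJ)/def2-SVP raises the barrier, counted from the minimum at the reactant end of the path, by 5.6 kcal/mol.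

How high, then, is the climb itself at each of the three? We write them on the board in one row: with the saddle point and the minima on both sides kept as optimised at B3LYP-D3(BJ)/def2-SVP, the barrier in electronic energy above the minimum at the reactant end of the path in the gas phase comes to 39.8 kcal/mol at B3LYP-D3(BJ)/def2-SVP, 39.8 kcal/mol at B3LYP/def2-SVP and 45.4 kcal/mol at ωB97M-V/def2-TZVP.

That leaves the other end of the path, where H8 has arrived on C9. At the level of the geometries the calculation gives a reaction energy of -19.1 kcal/mol in electronic energy between the minima at the two ends of the path at B3LYP-D3(BJ)/def2-SVP in the gas phase. The next level gives a reaction energy of -19.0 kcal/mol in electronic energy between the minima at the two ends of the path at B3LYP/def2-SVP//B3LYP-D3(BJ)/def2-SVP in the gas phase. For the third level we write down a reaction energy of -14.7 kcal/mol in electronic energy between the minima at the two ends of the path at ωB97M-V/def2-TZVP//B3LYP-D3(BJ)/def2-SVP in the gas phase.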